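`CCC/[CH:9]=[CH:2]\[CH2:8][O:6][CH:1]=[CH2:7]`

Six atoms make up the ring where the bonds change: C7, C1, O6, C8, C2 and C9, read in that order, five carbons and one oxygen. In the reactant this ring is still open, with a gap between C9 and C7, and the whole thing is a single open-chain molecule, `CCC/[CH:9]=[CH:2]\[CH2:8][O:6][CH:1]=[CH2:7]`.

Walking along the chain, for later me: C7 is a bare methylene end, doubly bonded to C1. C1 carries one hydrogen and is singly bonded to O6. O6 bridges C1 and C8, and it carries nothing else. C8 is a methylene that links O6 to C2. C2 has one hydrogen and is doubly bonded to C9. That alkene is drawn Z: C8 on one end and the propyl group on the other stand on the same side. C9 carries the propyl group and one hydrogen. So the propyl group is the one substituent on the six ring atoms, and every other open position holds hydrogen.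

Now the bonds, all in the same step. C7-C9 forms and O6-C8 breaks. C1-O6 rises to a double bond and C7-C1 drops to a single bond. On the other side of the ring, C8-C2 rises to a double bond and C2-C9 drops to a single bond.

The product is `CCC[C@H:9]([CH2:7][CH:1]=[O:6])[CH:2]=[CH2:8]`, an isomer of the reactant, and an aldehyde. O6 is the carbonyl oxygen, and C1 is the carbonyl carbon, still with its one hydrogen. C7 is a methylene between C1 and C9. C9 is a saturated carbon with four different groups: its hydrogen, the propyl group, which stays where it was, the C7 arm and C2. C2 and C8 are a terminal alkene on C9, with C8 as the methylene end. The product as drawn has one stereocentre, at C9.

As drawn, this reaction is a Claisen-type [3,3]-sigmatropic rearrangement of an allyl vinyl or allyl aryl ether, sulfide or amine; a card of that class is counted over 51 such reactions that we have computed ourselves, each with a path that joins its two ends; all of them are computed here along the path that passes through a chair-shaped saddle point, start from a 6-substituted allyl vinyl ether, and vary in the (Z) group on the end carbon of the allyl part. Energies are electronic energies at ωB97M-V/def2-TZVP//B3LYP-D3(BJ)/def2-SVP in the gas phase; a barrier counts from the minimum at the reactant end of the path. Eight of ten barriers of the card lie between 31.1 kcal/mol and 34.0 kcal/mol; the median is 32.1 kcal/mol. With each member left out in turn, the median of the others misses its barrier by 1.0 kcal/mol on the mean and comes within two kcal/mol for 96% of them. Made without this reaction, the estimate is 32.1 kcal/mol. The barrier from the calculation itself is 32.2 kcal/mol. Among the card's barriers this one lies inside the span that holds eight of ten. At 0.1 kcal/mol too low, the estimate's miss is smaller than the card's mean error of 1.0 kcal/mol. At the saddle point, for C7-C9 the card's middle eight tenths run from 2.35 Å to 2.44 Å, the card's estimate is 2.40 Å, the calculated length 2.38 Å; for O6-C8 the card's middle eight tenths run from 1.90 Å to 2.01 Å, the card's estimate is 1.96 Å, the calculated length 1.94 Å. By how far its bonds have changed, this is a central transition state.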